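Student: How high is the barrier when the carboxyl group of `O=C(O)C1CC2OC21` shifts to the neighbouring ring carbon, and how well can that be judged from the drawings alone?

Let us begin with what the forecaster could see, and what not. It had the two structures, the list of bonds that change, and the name of the method and the medium. It had no energy, no length and no bond order from any calculation.

Here is the reaction with its labels: `O=[C:7](O)[CH:8]1C[CH:9]2O[CH:4]21>>O=[C:7](O)[CH:4]1O[CH:9]2C[CH:8]21`. In the reactant the carboxyl carbon C7 is bonded to C8. C8, a methylene carbon, C9 and C4 make a ring of four carbons, and an oxygen bridges C9 and C4 to make a ring of three atoms. In the product C7 is bonded to C4. There C4, the oxygen, C9 and C8 make a ring of four atoms, and C8, C9 and the methylene carbon make a ring of three. Four bonds change between the two drawings. C4-C7 forms and C9-C8 forms. C4-C9 breaks and C8-C7 breaks. The oxygen is bonded to C4 and C9 on both sides. The four reacting atoms make a ring of four at the transition state.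

Now the reasoning from the drawings. The forecaster pictured two single bonds trading places across one pair of carbons in a single event. It reasoned that no lone pair and no double bond would help directly. The forecaster judged the carboxyl group a poor migrating group, since its carbon would have to bridge two centres with scant stabilisation. A barrier above the usual pericyclic range was therefore expected. For the geometry, the forecaster thought that C7 should sit bridged between its old and new partners, so that C8-C7 would be stretched as a migrating carbon usually is. It reasoned that C4-C9 should be stretched by the same amount, since the new ring bond would have to be developed enough to keep the electron count balanced. The forecaster assumed that both sides would lie close in energy and that the changing bonds would each stand near the middle of their change, so it expected a central transition state.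

Next, what the calculation gives, geometry before energy. The saddle point shows C4-C7 at 1.55 Å and C9-C8 at 1.80 Å and C4-C9 at 1.74 Å and C8-C7 at 1.59 Å at the transition state. Within the pair of breaking bonds, C8-C7 at the transition state, 1.59 Å, is shorter than C4-C9, 1.74 Å. Lengths alone do not say how much bonding is left, and for that a convention is needed: the bond orders are of Wiberg's kind, in the IAO basis and the charges are IAO charges, at B3LYP-D3(BJ)/def2-SVP on the data set's geometries. On the carboxyl carbon's two bonds: C4-C7 has made 88% of its change in bond order at the transition state, and C8-C7 has made 18% of its change in bond order. Both stand further from the middle of their change than the forecaster assumed, C4-C7 beyond it and C8-C7 short of it. On the two ring bonds: C9-C8 has made 50% of its change in bond order, and C4-C9 has made 51% of its change in bond order. Over the whole set, on average the four forming and breaking bonds stand at 52% of their change in bond order. The charges there are 0.45 e on C7 and -0.06 e on C8.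

With the geometry in hand, the question of height can be asked, and again a convention comes with it: the level is B3LYP-D3/TZVP in the gas phase and the energies are given in electronic energy, unless something else is named; a barrier is counted from the reactant as the data set optimised it on its own. The saddle point and the energies, at B3LYP-D3/TZVP, come from the RGD1 data set, which assigned the saddle point to this reaction with a trained classifier and reports no path followed from it at a DFT level; ours, on the data set's geometries, are the bond orders and charges, at B3LYP-D3(BJ)/def2-SVP. For the forward direction the calculation gives a barrier in electronic energy at B3LYP-D3/TZVP in the gas phase (above the reactant as the data set optimised it on its own) that comes to 78.3 kcal/mol. Between the two sides it gives a 6.8 kcal/mol reaction energy in electronic energy at B3LYP-D3/TZVP in the gas phase (between the molecules of the two sides, each as the data set optimised it on its own). At this level the calculation puts reactant and product further apart in energy than was forecast. For the way back it gives a 71.5 kcal/mol reverse barrier in electronic energy at B3LYP-D3/TZVP in the gas phase (above the product as the data set optimised it on its own).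

That leaves the verdicts, item by item. On the ring bond that breaks: the blind forecast of 2.05 Å for C4-C9 at the transition state was 0.31 Å too long. On the bond from the carboxyl carbon to its old partner: the forecast of 2.05 Å for C8-C7 was 0.46 Å too long. On the position of the transition state: the blind forecast that the transition state would be central holds: this is a central transition state. On the barrier: the blind forecast of 52.0 kcal/mol for the barrier in electronic energy at B3LYP-D3/TZVP in the gas phase (above the reactant as the data set optimised it on its own) was 26.3 kcal/mol too low.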